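Which groups sit on the reacting atoms of `COC(=O)O[c:3]1nc[cH:2][n:1][n:8]1.c1coc([C:5]#[CH:7])c1>>COC(=O)O[c:3]1nc[cH:2][c:5](-c2ccco2)[cH:7]1.[N:1]#[N:8]`? C3 carries the oxygen of a methyl carbonate group, and C5 carries a furan ring, bonded through the ring carbon next to the furan oxygen. C2 and C7 each carry one hydrogen.

The step drawn here, read from left to right, is a Diels-Alder reaction of a triazine or pyridazine with an alkyne in which dinitrogen leaves in the same kinetic step. From the saddle point the path followed at this level leads down to the aromatic ring and dinitrogen and passes the bicyclic adduct's geometry without stopping at a minimum.

What are the two molecules? `COC(=O)O[c:3]1nc[cH:2][n:1][n:8]1` is a six-membered ring of three nitrogens and three carbons. N8 and N1 are bonded to each other, N8 to C3 and N1 to C2. C3 is also bonded to the third ring nitrogen, and that nitrogen reaches C2 through one unlabelled ring carbon. `[CH:7]#[C:5]c1ccco1` is a terminal alkyne, with C5 and C7 joined by the triple bond.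

Which bonds change? Two bonds form, C3-C7 and C2-C5. Two bonds break, C3-N8 and N1-C2. N8 and N1 leave the ring as dinitrogen `[N:1]#[N:8]`, in which N8-N1 is a triple bond. C7-C5 is now a bond of the new ring.

What is new in the product? Its six-membered ring holds one nitrogen, with C7 and C5 in the places of N8 and N1. C3 now bears the carbonate oxygen and C7, and C2 bears its hydrogen and C5, which holds the furan ring.

The two barriers are taken from the separated molecules; one level serves throughout, B3LYP-D3(BJ)/def2-SVP in the gas phase, for geometries and harmonic frequencies too; in this class two molecules meet at the saddle point. Vibrations keep half a quantum each even at absolute zero: the zero-point energy; its change on the way to the saddle point goes into the barrier.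

For this step the calculation gives 18.8 kcal/mol in electronic energy and 19.3 kcal/mol with zero-point energy: its correction is +0.5 kcal/mol. 296 steps counted for the class: a median correction of +0.8 kcal/mol, four in five between +0.5 kcal/mol and +1.1 kcal/mol; this step's correction lies at the lower end of that range.

The electronic barrier of a further step, raised by 0.8 kcal/mol, estimates the barrier with zero-point energy; the margin, 0.3 kcal/mol, was enough for at least four in five counted steps. On this step the rule predicts 19.6 kcal/mol, the calculation finds 19.3 kcal/mol, 0.3 kcal/mol away, inside the margin.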